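Three bonds have to be made or broken in `CC(C)C[C:5]#[CH:3].C[B:6](Cl)[Cl:8]>>CC(C)C/[C:5](=[CH:3]/[Cl:8])[B:6](C)Cl`: C5-B6 forms, C3-Cl8 forms and B6-Cl8 breaks. The step drawn here, read from left to right, is a haloboration of an alkyne, boron and the halogen adding to one side over four centres. One reactant, `[CH:3]#[C:5]CC(C)C`, is a terminal alkyne: C3 carries one hydrogen, and C5 carries an isobutyl group, attached through its methylene carbon. The other, `C[B:6](Cl)[Cl:8]`, is methylboron dichloride, in which B6 is three-coordinate and bears a methyl group and two chlorine atoms, one of them Cl8. Cl8 passes from B6 to C3, and B6 bonds to C5, the alkyne carbon that bears the alkyl chain. In the product, `C[B:6](Cl)/[C:5](=[CH:3]\[Cl:8])CC(C)C`, C5-C3 is a double bond where the alkyne has a triple bond. C3 bears Cl8 and its hydrogen, C5 bears B6 and the isobutyl group, and the isobutyl group stands trans to Cl8 across that double bond. B6 is again three-coordinate, now with a methyl group, one chlorine atom and the alkenyl carbon C5 as its neighbours. A solvent model enters by single points alone, on the geometries optimised in the gas phase; barriers are told in electronic energy, at B3LYP-D3(BJ)/def2-SVP; a barrier is counted from the separated molecules. For this step the calculation gives a barrier of 15.4 kcal/mol in the gas phase and of 13.2 kcal/mol in a conductor-like polarizable continuum model of acetonitrile, a shift of -2.2 kcal/mol with the change of medium. Across the 56 steps counted in this class, the shifts centre on a median of -3.3 kcal/mol, with eight of ten inside -5.6 kcal/mol to -1.0 kcal/mol; this step belongs to those counted and lies within that span. Turning to a further step of this class, to get the barrier in the conductor-like model of acetonitrile, take 3.3 kcal/mol off the one in the gas phase; the margin on that is 2.3 kcal/mol, the span's greatest distance from the median; the margin is as wide as the shift scatters in the class and says nothing of a model's accuracy; more than half of the median shift is margin here (2.3 kcal/mol of 3.3 kcal/mol): the direction carries to a further step, the size much less so. On the present step 15.4 kcal/mol less 3.3 kcal/mol comes out at 12.1 kcal/mol, and the calculation in the conductor-like model of acetonitrile has 13.2 kcal/mol, and that leaves 1.1 kcal/mol, inside the margin; had nothing been taken off, 2.2 kcal/mol would lie between the two.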